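`CC(C)[C:3]1=[CH:4][C@:9](C)([C:5](C)=O)[CH:1]=[CH:7]1`

One ring carbon of this cyclopentadiene, C9, carries both a methyl group and an acetyl group, whose carbonyl carbon is C5; the ring neighbours of C9 are C4 and C1, each with one hydrogen, and C3, the ring carbon next to C4, carries an isopropyl group: `CC(C)[C:3]1=[CH:4][C@:9](C)([C:5](C)=O)[CH:1]=[CH:7]1>>CC(C)[C:3]1=[CH:7][CH:1]=[C:9](C)[C@H:4]1[C:5](C)=O`. The step drawn here, read from left to right, is a [1,5]-sigmatropic shift of an acyl group around a cyclopentadiene ring. Read around the ring from C9, the five carbons run C4, C3, C7, C1 and back to C9. In the reactant, C9 is the one ring carbon with four single bonds and a stereocentre, and the two ring double bonds are C4-C3 and C7-C1. C7 carries one hydrogen and nothing else beyond its ring bonds. The acetyl group travels one ring position, from C9 to the neighbouring C4, and it is attached through C5 on both sides of the arrow. C5-C9 breaks and C5-C4 forms in the same step. The methyl and the oxygen on C5 stay as drawn, the methyl group on C9 stays on C9, and the isopropyl group stays on C3. In the ring, C4-C3 drops to a single bond, C7-C1 drops to a single bond, C9-C1 rises to a double bond, and C3-C7 rises to a double bond. The product is again a cyclopentadiene: C4 is now the stereocentre and bears the acetyl group and one hydrogen, while C9 bears its methyl group and sits in a ring double bond. The geometries come from B3LYP-D3(BJ)/def2-SVP; the barriers, electronic energies in the gas phase, count from the reactant at its lowest located minimum. The barrier of this step: 20.0 kcal/mol at B3LYP/def2-SVP; 20.0 kcal/mol at B3LYP-D3(BJ)/def2-SVP; the move, 0.0 kcal/mol. For that change the class's median is +0.4 kcal/mol over 136 steps computed alike; eight of ten lie between -0.3 kcal/mol and +1.2 kcal/mol; this step lies inside that span. A small median move, +0.4 kcal/mol: what counts on a next step of this class computed alike is the allowance, 0.8 kcal/mol around the barrier at B3LYP/def2-SVP with the median added: it held in eight of ten or more of these steps. This step's own sum, 20.4 kcal/mol, misses its barrier at B3LYP-D3(BJ)/def2-SVP by 0.4 kcal/mol: within the allowance; with nothing added the two barriers lie 0.0 kcal/mol apart; this step is one of the 136 steps counted.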